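What has to happen to the bonds in `c1ccc([C:3]#[N+:8][CH2-:5])cc1.FC(F)(F)OC[C:4]#[CH:1]>>FC(F)(F)OC[C:4]1=[CH:1][CH2:5][N:8]=[C:3]1c1ccccc1`?

Two new bonds have to be made: C3-C4 and C5-C1. As drawn, from left to right, this step is a 1,3-dipolar cycloaddition of a nitrile ylide to an alkyne. On the left stand two molecules. One is the nitrile ylide, built on a chain of three atoms, C3, N8 and C5, with a triple bond on the C3 side and a single bond on the C5 side. As drawn, N8 bears the positive formal charge and C5 the negative one. C3 carries a phenyl ring, and C5 is a methylene end with two hydrogens. The other molecule is a terminal alkyne, with a triple bond joining C4 and C1. C1 is the end carbon and bears one hydrogen; C4 bears a methylene group whose oxygen carries a trifluoromethyl group. On the right stands one molecule, with a five-membered ring that holds one nitrogen. The new bond C3-C4 joins the phenyl-bearing carbon of the ylide to the substituted carbon of the alkyne, and the new bond C5-C1 joins the methylene end to the terminal carbon. C4-C1 is a double bond in the product, and the triple bond of the ylide has become a double bond as well. As drawn, no link between two atoms is gone on the product side: each triple bond has given up one of its three bonds. The formal charges of the ylide are gone too, and the product is drawn neutral.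

Geometries, harmonic frequencies and energies are all computed at B3LYP-D3(BJ)/def2-SVP in the gas phase; in this class two molecules become one; the two reaction energies told here are taken between the separate, relaxed molecules of the two sides, as the product side's energy less the reactant side's; each species counts as an ideal gas at 1 atm, 298.15 K. This step's reaction energy: -95.9 kcal/mol in electronic energy, -75.4 kcal/mol in free energy; the correction is +20.5 kcal/mol. Two molecules end as one, so free motion has turned into vibration: the entropy term alone comes to +16.2 kcal/mol; the rest of the correction, +4.3 kcal/mol, is zero-point energy and thermal enthalpy. For the 22,021 computed steps of whatever class in which two molecules become one, the largest with 28 non-hydrogen atoms, +18.1 kcal/mol is the median correction, and from +16.1 kcal/mol to +19.7 kcal/mol lie four in five; a step of an unknown class can go by this: add 18.1 kcal/mol to its electronic reaction energy, give or take 2.0 kcal/mol. That margin comes from the classes counted, most of them cycloadditions, and does not hold for every class: many steps that join two molecules add only about 15 kcal/mol. Among 296 counted steps of this class the median correction is +19.5 kcal/mol; +18.7 kcal/mol to +20.5 kcal/mol holds four in five; the step told here stands at the upper end of that range. The reaction energy in free energy of a further step of this class is estimated by its electronic reaction energy plus 19.5 kcal/mol, the margin being 1.0 kcal/mol, that range's farthest reach from its median; what the margin covers is the correction's spread, not the error of a reaction energy. The coarser rule, worked on this step, gives -77.8 kcal/mol where the calculation has -75.4 kcal/mol: 2.4 kcal/mol apart, outside the coarser rule's margin of 2.0 kcal/mol. The class's rule yields -95.9 kcal/mol plus 19.5 kcal/mol, that is -76.4 kcal/mol, and leaves 1.0 kcal/mol to the computed -75.4 kcal/mol: inside the class's margin of 1.0 kcal/mol; of the two the class's rule lands nearer.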